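`CC[N+:5](=[CH2:8])[O-:9].FC(F)C[C:7]#[CH:1]>>CC[N:5]1[CH2:8][C:7](CC(F)F)=[CH:1][O:9]1`

`C1CC1[N+:5](=[CH2:8])[O-:9].FC(F)C[C:7]#[CH:1]>>FC(F)C[C:7]1=[CH:1][O:9][N:5](C2CC2)[CH2:8]1`

As drawn, from left to right, either reaction is a 1,3-dipolar cycloaddition of a nitrone to an alkyne.

The ethyl member and the cyclopropyl member share one alkyne and one nitrone core. The alkyne is terminal: C1 carries a hydrogen, and C7 carries a methylene linked to a carbon bearing two fluorines and one hydrogen. In the nitrone, N5 is drawn with a formal positive charge, double-bonded to the methylene carbon C8 and single-bonded to O9, which has a formal negative charge. In both members two bonds form, C8-C7 and O9-C1, and no bond breaks as drawn. C8-N5 drops to a single bond, and C7-C1 drops to a double bond. The one group that is changed stands on N5: an ethyl group in the ethyl member, and in the cyclopropyl member a cyclopropyl group, a three-membered carbon ring joined through one of its carbons. N5 forms no new bond itself; it is bonded directly to C8 and to O9, the two nitrone atoms that take up the new bonds. Each product is a neutral five-membered ring of N5, C8, C7, C1 and O9, with O9 still bonded to N5, C7 double-bonded to C1, the fluorinated chain on C7 and the varied group on N5.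

The zero of both barriers is the separated molecules; which barrier is the lower is said only for gaps over 1.0 kcal/mol; the barriers are given in electronic energy, in the gas phase; both levels use one set of geometries, optimised at B3LYP-D3(BJ)/def2-SVP. At B3LYP-D3(BJ)/def2-SVP the calculation gives 6.9 kcal/mol for the ethyl member and 8.3 kcal/mol for the cyclopropyl member; the gap is 1.4 kcal/mol, and the lower barrier is the ethyl member's. For the ethyl member the barrier at B3LYP-D3(BJ)/def2-TZVP is 12.7 kcal/mol, for the cyclopropyl member it is 13.6 kcal/mol; at 0.9 kcal/mol apart the two are too close to call. The change from B3LYP-D3(BJ)/def2-SVP to B3LYP-D3(BJ)/def2-TZVP moves the ethyl member's barrier by +5.8 kcal/mol and the cyclopropyl member's by +5.3 kcal/mol; the gap between the two, counted as the cyclopropyl member's barrier less the ethyl member's, changes from +1.4 kcal/mol to +0.9 kcal/mol, by 0.5 kcal/mol. Across 266 counted pairs of 274 reactions in this class, 4.9 kcal/mol is the median size of a barrier's move and 0.4 kcal/mol that of a gap's; eight of ten gaps move by 0.8 kcal/mol or less; among the 183 pairs with a called gap at B3LYP-D3(BJ)/def2-SVP the order is the same at B3LYP-D3(BJ)/def2-TZVP for 165, the other way round for none and too close to call for 18; this pair is one of those counted. With a further pair of the class in view, what the gap is at B3LYP-D3(BJ)/def2-SVP serves as the estimate at B3LYP-D3(BJ)/def2-TZVP, and eight of ten stay within 0.8 kcal/mol of that; against a gap's 0.4 kcal/mol, a barrier's own median move is 4.9 kcal/mol: twice as much or more; how true either level is lies outside these numbers. This pair's gap moves by 0.5 kcal/mol, within the allowance of 0.8 kcal/mol; the order of the two is called at B3LYP-D3(BJ)/def2-SVP and too close to call at B3LYP-D3(BJ)/def2-TZVP.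

How often such an estimate holds was counted on some computed cases of the class; for further cases it may hold less often.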